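Note to self: one saddle point, several barriers. The step as drawn: `C[C@H]1CCC[N:8](C1)CC1C([C@H](C2CCCCC2)O[C@@H](OC)C=1)=O.[CH3:7][Br:6]>>CO[C@H]1C=C(C[N@@+:8]2([CH3:7])CCC[C@H](C)C2)C(=O)[C@H](C2CCCCC2)O1.[Br-:6]`. N8 carries three carbon substituents: two ring carbons of the amine and a methylene group, and that methylene sits on a carbon of a carbon-carbon double bond, next to a ketone carbonyl. C7 carries three hydrogens and Br6. The amine ring is six-membered, with a methyl group on one carbon. The other ring is six-membered too and holds one oxygen, with a methoxy group and a cyclohexyl group on the two carbons beside that oxygen. In the product N8 bears four carbons and a formal positive charge, and bromide stands apart as the anion: N8-C7 forms, C7-Br6 breaks.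

In kind, the step is a halide displacement at carbon by a tertiary amine.

How high is the barrier of this step? And which number is meant: which kind of energy, counted from where?

The convention for these notes: the measure is gas-phase electronic energy, from the isolated molecules, save where noted. The coordinates and energies stem from OrbMol v2, a neural network potential. In the calculation this step has a 17.4 kcal/mol barrier above the isolated molecules, in electronic energy. The path was followed from one initial conformer.

Next kind of energy. Low modes after Grimme: each vibration's entropy is placed between that of a harmonic oscillator and that of a free rotor, the softer the vibration the closer to the rotor, while zero-point energy and enthalpy stay harmonic. Going to free energy, the same saddle point has a 30.7 kcal/mol barrier above the isolated molecules, in free energy (Grimme's treatment of low modes, 298 K, 1 atm). On the scale of free energy, the barrier from the isolated molecules stands 13.3 kcal/mol higher than in electronic energy.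

Now the zero. The two molecules can be counted apart or as a pair. Counting from the pair, the calculation finds a 24.2 kcal/mol barrier above the two partners' complex, in electronic energy. How far apart do the two zeros lie? The electronic barrier is 6.8 kcal/mol higher from the complex of both partners than from the separated molecules. The same zero in the other kind of energy comes out as a 26.2 kcal/mol barrier above the partners' complex, in free energy. The potential was trained to match ωB97M-V in def2-TZVPD.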